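Bonds to make and break, read off `O=c1o[cH:4][cH:7][cH:1][cH:3]1.COC(=O)[C:2](Br)=[CH2:5]>>COC(=O)[C@:2]1(Br)[C@H:4]2OC(=O)[C@H:3]([CH:1]=[CH:7]2)[CH2:5]1`: C3-C5 and C4-C2 form, and no sigma bond breaks.

As drawn, from left to right, this step is a Diels-Alder reaction of a 2-pyrone with an alkene.

On the left, `O=c1[cH:3][cH:1][cH:7][cH:4]o1` is a six-membered cyclic ester of five carbons and one oxygen. Its ring oxygen is bonded to C4, then the ring runs through C7 and C1 to C3, and C3 is bonded to the carbonyl carbon. Each of these four ring carbons carries one hydrogen. Drawn with localised bonds, the ring has its double bonds at C7-C4 and C3-C1. The other partner, `[CH2:5]=[C:2](Br)C(=O)OC`, is a methyl ester. Its alpha carbon C2 carries bromine and is double-bonded to the terminal methylene carbon C5.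

On the right, `COC(=O)[C@@:2]1(Br)[CH2:5][C@H:3]2[CH:1]=[CH:7][C@@H:4]1OC2=O` is a single bicyclic molecule. C5-C2, C7-C4 and C3-C1 each drop to a single bond, and C1-C7 rises to a double bond. C3 and C4 are the bridgeheads, joined by three two-atom bridges: C1 and C7, then C5 and C2, then the carbonyl carbon and ring oxygen. C2 carries bromine, the methyl ester group, C4 and C5. The product is drawn with defined configuration at C2, C3 and C4.

One set of geometries, optimised at B3LYP-D3(BJ)/def2-SVP, serves both levels; by reaction energy is meant the difference between the separate, relaxed molecules of the two sides; all energies are electronic energies in the gas phase. This step's reaction energy is -26.7 kcal/mol at M06-2X/def2-TZVP and -30.8 kcal/mol at ωB97M-V/def2-TZVP; the shift is -4.1 kcal/mol. Among the 317 steps counted for this class, shifts run from -4.7 kcal/mol to -3.5 kcal/mol in eight cases of ten, with a median of -4.1 kcal/mol; among those counted, this step lies inside that span. Given a further step of the class, the estimate of the reaction energy at ωB97M-V/def2-TZVP is the value at M06-2X/def2-TZVP less 4.1 kcal/mol; the margin is 0.6 kcal/mol (how far the span above reaches from its median); the margin tells how well the one level can stand in for the other in this class, not how accurate either is. On this step -26.7 kcal/mol less 4.1 kcal/mol gives -30.8 kcal/mol, which is the value computed at ωB97M-V/def2-TZVP to the tenth.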